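I have one step in front of me: `Br/[CH:7]=[CH:2]/COC/[CH:1]=[CH:3]/[CH:9]=[CH2:8]>>Br[C@@H:7]1[CH2:8][CH:9]=[CH:3][C@H:1]2COC[C@H:2]21`. The forecaster reasoned that the short ether tether would hold C1 and C2 close from the start.

As drawn, from left to right, this step is an intramolecular Diels-Alder reaction.

I read the drawing before going further. C7 carries the bromine and is double-bonded to C2. From C2 a chain of three atoms, carbon, oxygen, carbon, runs to C1. C1 is double-bonded to C3, C3 is single-bonded to C9, and C9 is double-bonded to C8, a methylene end. That gives me the diene and its partner in one molecule.

Two bonds form, C8-C7 and C1-C2. No bond breaks outright in the drawing. C9-C3 rises to a double bond. C8-C9, C3-C1 and C7-C2 each drop to a single bond. The new carbon ring runs through C7, C8, C9, C3, C1 and C2. The ether ring runs through C1, C2 and the tether. Both rings share C1-C2. The drawn product is a six-membered ring fused to a five-membered ring. I fix that and move on.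

Back to the forecaster's line of thought. The forecaster expected C1-C2 to be well advanced at the transition state and the far bond C8-C7 to lag. It reasoned that bromine on C7 should add to that asynchrony. The forecaster argued that a halogen could disperse charge and spin at its carbon. It thought such a carbon would be comfortable with a long partial bond. It concluded that C8-C7 would be the longer of the two forming bonds.

For the barrier, the forecaster judged that neither partner was strongly activated. It reasoned that a plain terminal diene and a bromine-bearing double bond with no strongly withdrawing group would match only modestly. It thought the cis ring fusion and the new five-membered ether ring would add some cost at the transition state. The forecaster inferred a barrier figure from those points. For the look of the saddle point, the forecaster pictured bond lengths roughly midway between broken and formed, with the ring partly built. It concluded that the transition state would sit at a central position.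

Three questions stand open for me: how long the forming bonds are, how far along the saddle point lies, and how high it stands. I go to the calculation with them, one at a time.

I begin with C8-C7. The calculation has a C8-C7 distance of 1.52 Å at the product end of the path. The saddle point gives a C8-C7 distance of 2.26 Å at the transition state. The forecast of 2.45 Å for C8-C7 is 0.19 Å longer than the calculated value.

Next I take C1-C2. The optimised structures give a C1-C2 distance of 1.56 Å at the product end of the path. At the saddle point I read a C1-C2 distance of 2.27 Å at the transition state. The forecast of 2.10 Å for C1-C2 is 0.17 Å shorter than the calculated value.

I set the two side by side. C8-C7 at the transition state, 2.26 Å, and C1-C2, 2.27 Å, are about the same. The ring fusion at the saddle point is cis.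

Now I need bond orders. Charges are IAO charges and bond orders are Wiberg bond orders in the IAO basis, at B3LYP-D3(BJ)/def2-SVP. The bond order of C8-C7 at the transition state, 0.36, and that of C1-C2, 0.32, are about the same. Put as progress, C8-C7 has made 35% of its change in bond order at the transition state, and C1-C2 has made 33% of its change in bond order. The two forming bonds have made 34% of their change in bond order on average. At the transition state, C8-C7 and C1-C2 are about equally far along, with a synchronicity of 0.97 at the transition state.

I also check the bonds of the diene and the old double bond. The saddle point has a bond order of 1.37 for C9-C3 at the transition state, a bond order of 1.52 for C8-C9 and a bond order of 1.49 for C3-C1. It also has a bond order of 1.52 for C7-C2.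

Does the path pause anywhere on the way? The path has a single stage. On the place of the saddle point along that path, the blind forecast that the transition state would be central does not hold: the transition state is early.

Only the energies remain. Here the level is ωB97M-V/def2-TZVP//B3LYP-D3(BJ)/def2-SVP in the gas phase, energies are told in electronic energy and a barrier is measured from the minimum at the reactant end of the path, save where something else is named. The whole step comes with a reaction energy of -46.2 kcal/mol at ωB97M-V/def2-TZVP//B3LYP-D3(BJ)/def2-SVP in the gas phase, in electronic energy, between the minima at the two ends of the path. The climb to the saddle point comes out as a 25.0 kcal/mol barrier at ωB97M-V/def2-TZVP//B3LYP-D3(BJ)/def2-SVP in the gas phase, in electronic energy, above the minimum at the reactant end of the path. The blind forecast of 27.0 kcal/mol for the barrier in electronic energy above the minimum at the reactant end of the path at ωB97M-V/def2-TZVP//B3LYP-D3(BJ)/def2-SVP in the gas phase lies 2.0 kcal/mol over the calculated value and counts as a hit.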